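Study notes, reading off the drawing first: `C/[N:6]=[C:7](\C)[O:5][c:9]1cccc(C(=O)C(F)(F)F)c1>>C[N:6]([C:7](C)=[O:5])[c:9]1cccc(C(=O)C(F)(F)F)c1`. The step drawn here, read from left to right, is a Chapman rearrangement. On the left the reacting atoms sit in an aryl imidate. C9 is the ring carbon that carries O5, and O5 is bonded on to C7. C7 bears a methyl group and is double-bonded to N6, and N6 bears a methyl group of its own. Meta to C9 the ring has a trifluoroacetyl group, a ketone carbonyl with a trifluoromethyl group on its carbon. Along the chain from C9 through O5 and C7, N6 stands three bonds away from C9. On the right stands a tertiary amide, an isomer of the imidate. Here N6 is the amide nitrogen, bonded directly to C9 of that aryl ring. C7 is the amide carbonyl carbon, O5 is its oxygen, and with its methyl group C7 belongs to an acetyl group on N6. The new bond on the product side is C9-N6. C9-O5 is gone, with the ring carbon C9 now holding nitrogen in place of oxygen. O5-C7 rises to a double bond and C7-N6 drops to a single bond. Neither side carries a formal charge. The two reaction energies told here are taken between the reactant and the product, each at its lowest located minimum, as the product side's energy less the reactant side's; a single level serves throughout, B3LYP-D3(BJ)/def2-SVP in the gas phase, for geometries and harmonic frequencies too; in this class one molecule becomes another. A correction of +1.2 kcal/mol leads from this step's reaction energy of -19.3 kcal/mol in electronic energy to -18.1 kcal/mol with zero-point energy. Zero-point energy is what vibrations hold even at absolute zero; as many molecules leave as entered, and what changes is how stiff the vibrations are. Whatever the class, over 14,077 computed steps in which one molecule becomes another, the largest with 26 non-hydrogen atoms, the middle one of the corrections is 0.0 kcal/mol; four in five stay between -0.9 kcal/mol and +1.8 kcal/mol; so a step of no known class is estimated by its electronic reaction energy unchanged, with 1.8 kcal/mol as the margin. The 151 steps counted for this class have their median correction at +0.6 kcal/mol, and four in five of the corrections lie between +0.3 kcal/mol and +0.8 kcal/mol; this step's own correction lies over that range. The finer rule puts the reaction energy with zero-point energy of a further step of the class at its electronic reaction energy plus 0.6 kcal/mol, margin 0.3 kcal/mol (how far that range reaches from its median); the two margins come from how far the corrections scatter; the error of the level itself is in neither. This step by the coarser rule: -19.3 kcal/mol unchanged, against -18.1 kcal/mol from the calculation, a gap of 1.2 kcal/mol, inside that rule's margin of 1.8 kcal/mol. The class's rule yields -19.3 kcal/mol plus 0.6 kcal/mol, that is -18.7 kcal/mol, and leaves 0.6 kcal/mol to the computed -18.1 kcal/mol: outside the class's margin of 0.3 kcal/mol; on this step the class's rule is the closer of the two.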